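Look at the reacting atoms and at what stands on them in `C[C:5]#[N+:2][O-:4].C/[N:1]=[CH:6]/CC(F)(F)F>>C[C:5]1=[N:2][O:4][C@@H:6](CC(F)(F)F)[N:1]1C`. In the left structure a methyl group sits on C5, which is triply bonded to N2, and N2, with a formal positive charge, carries O4, with a formal negative charge. In the right structure a methyl group sits on N1. C6, double-bonded to N1, carries a hydrogen and a methylene group bearing a trifluoromethyl group.

As drawn, from left to right, this step is a 1,3-dipolar cycloaddition of a nitrile oxide to an imine.

Two bonds form, C5-N1 and O4-C6, and a ring of five atoms closes: C5, N2, O4, C6 and N1. N1-C6 drops to a single bond, and C5-N2 is drawn as a double bond in the product.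

How high is the saddle point on the way there? And what do the kind of energy, the level of theory and the medium each do to that height?

Unless something else is named, an energy here is an electronic energy at ωB97M-V/def2-TZVP on geometries from B3LYP-D3(BJ)/def2-SVP in the gas phase, and a barrier is counted from the separated molecules. On this footing the calculation arrives at a barrier of 10.9 kcal/mol in electronic energy above the separated molecules at ωB97M-V/def2-TZVP//B3LYP-D3(BJ)/def2-SVP in the gas phase.

What happens once the vibrations enter? With zero-point energy counted, the saddle point stands at a barrier of 11.7 kcal/mol in electronic energy with zero-point energy above the separated molecules at ωB97M-V/def2-TZVP//B3LYP-D3(BJ)/def2-SVP in the gas phase. Going from electronic energy to electronic energy with zero-point energy at B3LYP-D3(BJ)/def2-SVP in the gas phase moves the barrier, counted from the separated molecules, by 0.8 kcal/mol, which counts as about the same.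

And the enthalpy? The enthalpy of activation is the heat content of the saddle point minus that of the separated molecules, with the zero-point and thermal energies included. Here the calculation has a barrier of 11.3 kcal/mol in enthalpy above the separated molecules at ωB97M-V/def2-TZVP//B3LYP-D3(BJ)/def2-SVP in the gas phase. Going from electronic energy to enthalpy at B3LYP-D3(BJ)/def2-SVP in the gas phase moves the barrier, counted from the separated molecules, by 0.4 kcal/mol, which counts as about the same.

Where does free energy place the saddle point? The harmonic treatment yields a barrier of 21.9 kcal/mol in free energy (harmonic, 1 atm) above the separated molecules at ωB97M-V/def2-TZVP//B3LYP-D3(BJ)/def2-SVP in the gas phase. Going from electronic energy to free energy (harmonic, 1 atm) at B3LYP-D3(BJ)/def2-SVP in the gas phase raises the barrier, counted from the separated molecules, by 11.0 kcal/mol. Treating the low modes after Grimme yields a barrier of 23.4 kcal/mol in free energy (low modes after Grimme, 1 atm) above the separated molecules at ωB97M-V/def2-TZVP//B3LYP-D3(BJ)/def2-SVP in the gas phase.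

What does the standard state do? With the standard state changed, the harmonic treatment comes to a barrier of 20.0 kcal/mol in free energy (harmonic, 1 M) above the separated molecules at ωB97M-V/def2-TZVP//B3LYP-D3(BJ)/def2-SVP in the gas phase. The treatment after Grimme comes to a barrier of 21.5 kcal/mol in free energy (low modes after Grimme, 1 M) above the separated molecules at ωB97M-V/def2-TZVP//B3LYP-D3(BJ)/def2-SVP in the gas phase. Going from electronic energy to free energy (low modes after Grimme, 1 M) at B3LYP-D3(BJ)/def2-SVP in the gas phase raises the barrier, counted from the separated molecules, by 10.6 kcal/mol.

What does the method of calculation do to the height? On the geometries optimised at B3LYP-D3(BJ)/def2-SVP, the saddle point's and those of the minima on both sides, the barrier in electronic energy above the separated molecules in the gas phase comes to 7.4 kcal/mol at B3LYP-D3(BJ)/def2-SVP, 10.6 kcal/mol at ωB97X-D/def2-SVP, 13.3 kcal/mol at ωB97X-D/def2-TZVP and 10.9 kcal/mol at ωB97M-V/def2-TZVP. Within that row, in electronic energy in the gas phase, the change from B3LYP-D3(BJ)/def2-SVP to ωB97X-D/def2-SVP//B3LYP-D3(BJ)/def2-SVP raises the barrier, counted from the separated molecules, by 3.2 kcal/mol. Next along the row, in electronic energy in the gas phase, the change from B3LYP-D3(BJ)/def2-SVP to ωB97X-D/def2-TZVP//B3LYP-D3(BJ)/def2-SVP raises the barrier, counted from the separated molecules, by 5.9 kcal/mol.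

What does a surrounding continuum do? Going from the gas phase to a conductor-like polarizable continuum model of acetonitrile at B3LYP-D3(BJ)/def2-SVP, in electronic energy, raises the barrier, counted from the separated molecules, by 2.2 kcal/mol, and going from the gas phase to the SMD (solvation model based on density) continuum model of acetonitrile at B3LYP-D3(BJ)/def2-SVP, in electronic energy, raises the barrier, counted from the separated molecules, by 2.1 kcal/mol. Going from the gas phase to a conductor-like polarizable continuum model of toluene at B3LYP-D3(BJ)/def2-SVP, in electronic energy, raises the barrier, counted from the separated molecules, by 1.1 kcal/mol, and going from the gas phase to the SMD (solvation model based on density) continuum model of toluene at B3LYP-D3(BJ)/def2-SVP, in electronic energy, raises the barrier, counted from the separated molecules, by 1.6 kcal/mol.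

Where does the step lead?

The ring closure delivers a reaction energy in electronic energy between the minima at the two ends of the path at B3LYP-D3(BJ)/def2-SVP in the gas phase that comes to -32.9 kcal/mol.

The path shows a reaction energy in electronic energy between the minima at the two ends of the path at ωB97M-V/def2-TZVP//B3LYP-D3(BJ)/def2-SVP in the gas phase that comes to -39.5 kcal/mol.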